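Here is today's case, class: `c1c[n:7]c2c(c(n[nH]2)NC(=O)CN2CCN(CC2)c2ccccc2)c1.c1c([CH2:2][Br:3])ccc(c1)F>>[nH]1nc(NC(CN2CCN(c3ccccc3)CC2)=O)c2c1[n+:7](ccc2)[CH2:2]c1ccc(cc1)F.[Br-:3]`. What sits on the reacting atoms? In the substrate, N7 is a ring nitrogen that carries no hydrogen. One of its neighbours is a ring carbon shared with the five-membered ring, and that carbon is bonded to the ring nitrogen bearing hydrogen. In the fluorobenzyl bromide, C2 is a methylene carbon between Br3 and the fluorinated benzene ring. What changes between the two sides? N7-C2 forms and C2-Br3 breaks, so the product has a formal positive charge on N7 beside a bromide ion.

The change drawn is a halide displacement at carbon by a pyridine-type nitrogen.

How high is the barrier of this step? And does the same saddle point give you one number or several? For the moment, barriers start from the separated molecules, in gas-phase electronic energy, unless said otherwise. OrbMol v2 (a neural network potential) yielded both energies and geometries. On those terms the step has a 25.0 kcal/mol barrier in electronic energy above the separated molecules. The path was followed from a single starting conformer.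

Now change the kind of energy. The treatment of low modes after Grimme gives each vibration an entropy between that of a harmonic oscillator and that of a free rotor, the softer the vibration the closer to the rotor, while zero-point energy and enthalpy stay harmonic. What does that do to your number? In the calculation, the barrier measured from the separated molecules rises by 14.5 kcal/mol as free energy (298 K, 1 atm, low modes after Grimme) is used instead of electronic energy. You now have a 39.5 kcal/mol barrier in free energy above the isolated molecules.

And where do you put the zero? The separated molecules are one choice; the other is the minimum that the two partners form together. For that second zero, the saddle point has a 29.7 kcal/mol barrier in electronic energy above the complex of both partners. How far apart are the two zeros? The electronic barrier is 4.7 kcal/mol higher from the complex of both partners than from the separate molecules. Take free energy once more, and the saddle point shows a 31.3 kcal/mol barrier in free energy above the complex of both partners. The potential approximates ωB97M-V with def2-TZVPD.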